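Two bonds have to be made in `N#C[C:7]1=[CH:1][CH:4]=[CH:5]C1.CC(=O)[C:2]#[CH:8]>>CC(=O)[C:2]1=[CH:8][C@@:7]2(C#N)C[C@@H:5]1[CH:4]=[CH:1]2`: C7-C8 and C5-C2. In the same step, C7-C1 drops to a single bond, C4-C5 drops to a single bond, C1-C4 rises to a double bond, and the triple bond C8-C2 becomes a double bond. In `N#C[C:7]1=[CH:1][CH:4]=[CH:5]C1`, a five-membered ring, C7 carries the cyano group and a methylene carbon links C7 to C5. In `[CH:8]#[C:2]C(C)=O`, C2 carries the acetyl group and C8 carries a hydrogen. In the drawn product, that methylene carbon bridges C7 and C5, while C7, C8, C2, C5, C4 and C1 make up a six-membered ring.

As drawn, from left to right, this step is a Diels-Alder reaction with an alkyne as the dienophile. Turning an acyl group about its bond to the alkyne carbon can give more than one saddle point, and only one of them is given here, so its barrier is not shown to be the lowest; in a check of twelve reactions of ester and ketone alkynes (b3lyp-d3bj with def2-svp, three starts each, one group turned) two or three were found, the next about as high as the lowest on ten.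

The saddle point and the minima on both sides were optimised at B3LYP-D3(BJ)/def2-SVP, and at the saddle point the reacting atoms form a ring of six atoms. How high does this saddle point lie, and how far does its barrier differ from one level to another? In what follows, unless something else is named, an energy here is an electronic energy at B3LYP-D3(BJ)/def2-SVP in the gas phase and a barrier is counted from the separated molecules.

Three other levels are single points on these geometries, and each shift is counted from the geometry's own level. For the first single point, going from B3LYP-D3(BJ)/def2-SVP to M06-2X/6-31G(d)//B3LYP-D3(BJ)/def2-SVP, in electronic energy in the gas phase, raises the barrier, counted from the separated molecules, by 1.7 kcal/mol. The second single point keeps that functional with another basis set, and there going from B3LYP-D3(BJ)/def2-SVP to M06-2X/6-311+G(d,p)//B3LYP-D3(BJ)/def2-SVP, in electronic energy in the gas phase, raises the barrier, counted from the separated molecules, by 3.4 kcal/mol. The third single point uses another functional, and there going from B3LYP-D3(BJ)/def2-SVP to PBE0-D3(BJ)/def2-TZVP//B3LYP-D3(BJ)/def2-SVP, in electronic energy in the gas phase, moves the barrier, counted from the separated molecules, by 0.4 kcal/mol: the two values count as about the same.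

Now the barriers themselves, beginning from the geometry's own level. The saddle point carries a barrier that comes to 11.9 kcal/mol above the separated molecules, in electronic energy at B3LYP-D3(BJ)/def2-SVP in the gas phase. The first single point gives a barrier that comes to 13.6 kcal/mol above the separated molecules, in electronic energy at M06-2X/6-31G(d)//B3LYP-D3(BJ)/def2-SVP in the gas phase. The second yields a barrier that comes to 15.3 kcal/mol above the separated molecules, in electronic energy at M06-2X/6-311+G(d,p)//B3LYP-D3(BJ)/def2-SVP in the gas phase. The third brings a barrier that comes to 12.3 kcal/mol above the separated molecules, in electronic energy at PBE0-D3(BJ)/def2-TZVP//B3LYP-D3(BJ)/def2-SVP in the gas phase.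

What separates the two ends of the step, the two reactants and the bridged product? The calculation assigns the step a reaction energy of -35.9 kcal/mol between the separate, relaxed molecules of the two sides, in electronic energy at B3LYP-D3(BJ)/def2-SVP in the gas phase. The first single point gives a reaction energy of -39.7 kcal/mol between the separate, relaxed molecules of the two sides, in electronic energy at M06-2X/6-31G(d)//B3LYP-D3(BJ)/def2-SVP in the gas phase. The second yields a reaction energy of -35.6 kcal/mol between the separate, relaxed molecules of the two sides, in electronic energy at M06-2X/6-311+G(d,p)//B3LYP-D3(BJ)/def2-SVP in the gas phase. The third brings a reaction energy of -40.5 kcal/mol between the separate, relaxed molecules of the two sides, in electronic energy at PBE0-D3(BJ)/def2-TZVP//B3LYP-D3(BJ)/def2-SVP in the gas phase.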